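`Fc1ccc([C:9]2=[C:5](F)[C:1](=[O:2])[C:7](=[O:10])[O:3]2)cc1>>[O+:10]#[C-:7].Fc1ccc([C:9](=[O:3])[C:5](F)=[C:1]=[O:2])cc1`

`F[C:5]1=[C:9](C2OCCO2)[O:3][C:7](=[O:10])[C:1]1=[O:2]>>[O+:10]#[C-:7].F[C:5]([C:9](C1OCCO1)=[O:3])=[C:1]=[O:2]`

The two reactions shown share their class: either one, taken from left to right as drawn, is a loss of carbon monoxide from a furan-2,3-dione to an alpha-oxoketene.

Both reactions start from the same five-membered ring, closed by C9, C5, C1, C7 and O3, with fluorine on C5, the carbonyl oxygen O2 on C1 and the carbonyl oxygen O10 on C7. Both also have carbon monoxide, made up of C7 and O10, on the right-hand side. The left-hand side of each reaction is one molecule and the right-hand side is two: beside carbon monoxide stands the open-chain `O=C=C(F)C(=O)c1ccc(F)cc1` in the 4-fluorophenyl member and the open-chain `O=C=C(F)C(=O)C1OCCO1` in the 1,3-dioxolan-2-yl member.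

In both members, O3-C7 and C7-C1 break, and the ring is gone. The right-hand side joins no new pair of atoms; its new bonds are multiple bonds between atoms already joined. O3-C9 rises to a double bond, C1-C5 rises to a double bond, and C7-O10 rises to a triple bond, while C5-C9 drops to a single bond.

The one group that is changed is the substituent on C9: a 4-fluorophenyl ring in the 4-fluorophenyl member and a 1,3-dioxolan-2-yl ring in the 1,3-dioxolan-2-yl member. On both sides it stands directly on C9, an atom whose bonds to O3 and C5 change. On the left-hand side, C9 is a ring atom next to O3, an end of the broken O3-C7 bond, and the group is further off from C7-C1. On the right-hand side, C9 is the carbonyl carbon of the open-chain product, bonded to C5.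

Which member has the lower, that is the more negative, reaction energy is said only for differences above 1.0 kcal/mol; reactants and products keep the structures optimised at B3LYP-D3(BJ)/def2-SVP, at whichever level their energy is computed; neither the kind of energy nor the medium changes: each number is an electronic reaction energy in the gas phase; a reaction energy is, for both members, the difference between the separate, relaxed molecules of the two sides, left-hand side subtracted from right-hand side.

The reaction energies at B3LYP-D3(BJ)/def2-SVP are 31.2 kcal/mol (the 4-fluorophenyl member) and 24.2 kcal/mol (the 1,3-dioxolan-2-yl member), so that the 1,3-dioxolan-2-yl member lies 7.0 kcal/mol lower.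

Taken at B3LYP-D3(BJ)/def2-TZVP, the reaction energy is 25.1 kcal/mol in the 4-fluorophenyl member's case and 17.1 kcal/mol in the 1,3-dioxolan-2-yl member's: a difference of 8.0 kcal/mol, and the 1,3-dioxolan-2-yl member lies lower.

The 1,3-dioxolan-2-yl member's reaction energy less the 4-fluorophenyl member's equals the energy of an exchange on paper, in which the 1,3-dioxolan-2-yl member's reaction runs forwards and the 4-fluorophenyl member's backwards.

The step from B3LYP-D3(BJ)/def2-SVP to B3LYP-D3(BJ)/def2-TZVP changes the reaction energy of the 4-fluorophenyl member by -6.1 kcal/mol and that of the 1,3-dioxolan-2-yl member by -7.1 kcal/mol: the difference goes from -7.0 kcal/mol to -8.0 kcal/mol, a change of 1.0 kcal/mol.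

For 391 counted pairs from 284 reactions of the class, 0.3 kcal/mol is the median size of a difference's change, 6.5 kcal/mol that of a reaction energy's shift; in eight pairs out of ten the change is 0.7 kcal/mol or less; of 231 pairs with a lower member at B3LYP-D3(BJ)/def2-SVP, that member is still the lower at B3LYP-D3(BJ)/def2-TZVP in 220, the other one in none, and the call is too close in 11; this pair is one of the pairs counted for the class.

For one more pair from the class, no correction is applied: the difference at B3LYP-D3(BJ)/def2-SVP is taken over at B3LYP-D3(BJ)/def2-TZVP, and eight times out of ten that misses by 0.7 kcal/mol or less; in 220 of the 231 ranked pairs the lower member stays the same; one reaction energy alone shifts by 6.5 kcal/mol in the median, at least double the 0.3 kcal/mol of a difference; agreement between the two settings is counted; the accuracy of either level is a separate matter.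

In this pair the difference changes by 1.0 kcal/mol, outside the rule's 0.7 kcal/mol; the ranking is the same both times: the 1,3-dioxolan-2-yl member lies lower at B3LYP-D3(BJ)/def2-SVP and at B3LYP-D3(BJ)/def2-TZVP.

How often such an estimate holds was counted on some computed cases of the class; for further cases it may hold less often.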